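`FC(F)(F)Oc1ccc[c:4]([N:9]=[N+:7]=[N-:8])[n:3]1>>FC(F)(F)Oc1ccc[c:4]2[n:9][n:7][n:8][n:3]12`

`c1cc(-c2ccoc2)[n:3][c:4]([N:9]=[N+:7]=[N-:8])c1>>c1cc(-c2ccoc2)[n:3]2[n:8][n:7][n:9][c:4]2c1`

Taken from left to right as drawn, each of the two reactions is an azide-tetrazole ring closure.

Same core in both: a six-membered ring with one ring nitrogen. On the left-hand side of each reaction, that nitrogen is N3, and its neighbour C4 carries the azide chain through N9, running on to N7 and then N8, with a positive formal charge on N7 and a negative one on N8. The right-hand side of each has a second ring: five-membered, four nitrogens and one carbon, fused to the first ring through a shared bond. Its atoms are N3, N8, N7, N9 and C4. The one new bond is N3-N8, and it closes this ring. Nothing is gone as drawn except the two formal charges: no bond breaks. C4-N9 and N7-N8 are now ring bonds.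

The one thing changed between the reactions is the group on the other ring neighbour of N3, the carbon on the opposite side of N3 from C4. The trifluoromethoxy member has a trifluoromethoxy group there, joined through its oxygen. The 3-furyl member has a 3-furyl group there, joined through a carbon of the furan ring. On both sides of each reaction, the group's carbon is bonded directly to N3, an atom of the new bond.

Lower means further towards the negative; at 1.0 kcal/mol or less apart, two reaction energies are too close to call; both reaction energies are defined alike: the difference between the reactant and the product, each at its lowest located minimum, with the left-hand side subtracted; what is compared throughout is the electronic reaction energy in the gas phase; the four numbers rest on the structures optimised at B3LYP-D3(BJ)/def2-SVP.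

At B3LYP/def2-SVP the reaction energy of the trifluoromethoxy member is 12.3 kcal/mol and that of the 3-furyl member 1.4 kcal/mol: the 3-furyl member is lower in reaction energy by 10.9 kcal/mol.

Taken at B3LYP-D3(BJ)/def2-SVP, the reaction energy is 11.4 kcal/mol in the trifluoromethoxy member's case and 0.0 kcal/mol in the 3-furyl member's: the 3-furyl member is lower in reaction energy by 11.4 kcal/mol.

Run the 3-furyl member's reaction forwards and the trifluoromethoxy member's backwards, on paper: the energy of that exchange is the 3-furyl member's reaction energy less the trifluoromethoxy member's.

Putting B3LYP-D3(BJ)/def2-SVP in place of B3LYP/def2-SVP shifts the trifluoromethoxy member's reaction energy by -0.9 kcal/mol and the 3-furyl member's by -1.4 kcal/mol; that takes the difference from -10.9 kcal/mol to -11.4 kcal/mol: a change of 0.5 kcal/mol.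

From 391 reactions of this class 447 pairs were formed and counted: by size, reaction energies shift by 0.7 kcal/mol in the median and differences change by 0.1 kcal/mol; eight in ten differences change by no more than 0.1 kcal/mol; 166 pairs can be ranked at B3LYP/def2-SVP, and at B3LYP-D3(BJ)/def2-SVP the ranking is unchanged in 159, reversed in none and lost, as too close, in 7; this pair is one of the pairs counted for the class.

Looking ahead to the next pair of this class, carry the difference at B3LYP/def2-SVP over unchanged; eight times out of ten the difference at B3LYP-D3(BJ)/def2-SVP lies within 0.1 kcal/mol of that; the ranking is kept in 159 of 166 ranked pairs; single reaction energies are shifted at least twice as much, 0.7 kcal/mol against 0.1 kcal/mol in the median; whether either level is right in itself, these counts do not say.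

Carried over unchanged, this pair's difference would be off by 0.5 kcal/mol, outside the 0.1 kcal/mol allowed; at B3LYP/def2-SVP as at B3LYP-D3(BJ)/def2-SVP, the lower reaction energy belongs to the 3-furyl member.

How often such an estimate holds was counted on some computed cases of the class; for further cases it may hold less often.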